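`COC[C:7]1=[CH:10][CH2:4][S:2](=O)(=O)[CH2:8][CH:6]=[C:9]1C`

What becomes of C4-S2 and C8-S2 in this step, `COC[C:7]1=[CH:10][CH2:4][S:2](=O)(=O)[CH2:8][CH:6]=[C:9]1C>>COC/[C:7]([CH:10]=[CH2:4])=[C:9](\C)[CH:6]=[CH2:8].O=[S:2]=O`?

As drawn, from left to right, this step is a cheletropic loss of sulfur dioxide from a 2,7-dihydrothiepine 1,1-dioxide to a hexa-1,3,5-triene whose middle double bond is cis along the chain. In the triene that forms, the chain runs cis through the middle double bond, so the two other groups on that bond, one of them a methyl group, stand cis to each other; whether the bond is labelled E or Z depends only on the priority ranks of its groups.

What is the molecule on the left? The reactant, `COC[C:7]1=[CH:10][CH2:4][S:2](=O)(=O)[CH2:8][CH:6]=[C:9]1C`, is a single seven-membered ring of six carbon atoms and one sulfur atom. That sulfur, S2, is bonded to two methylene carbons, C4 and C8. C4 is joined to C10, and C8 to C6. C10-C7 and C9-C6 are the ring's two double bonds, and C7-C9 is the single bond between them.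

What stands on the right? Two molecules: the open chain `[CH2:8]=[CH:6]/[C:9](C)=[C:7](\[CH:10]=[CH2:4])COC` and `O=[S:2]=O`, which is S2 with its two oxygen atoms. The chain runs C4, C10, C7, C9, C6, C8, with C4 and C8 at its two ends.

Which bonds are gone, and which are new? C4-S2 breaks and C8-S2 breaks, so the ring opens. No new bond joins a pair of atoms that stood apart in the reactant. Among the carbons, the drawing changes bond orders. C4-C10 rises to a double bond, C7-C9 rises to a double bond, and C6-C8 rises to a double bond. C10-C7 drops to a single bond, and C9-C6 drops to a single bond.

What sits at the atoms of the middle double bond? C7 bears a methoxymethyl group and C9 a methyl group.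

A reaction energy here is the product side's energy less the reactant side's, taken between the separate, relaxed molecules of the two sides; the class is one in which one molecule becomes two; a single level serves throughout, B3LYP-D3(BJ)/def2-SVP in the gas phase, for geometries and harmonic frequencies too; free energies are for ideal gases at 298.15 K, each species at 1 atm. This step's reaction energy is 18.5 kcal/mol in electronic energy and 0.3 kcal/mol in free energy: a correction of -18.2 kcal/mol. By itself the entropy term is -15.7 kcal/mol: each of the two products has translation and rotation of its own, where the one reactant had a single share; the rest of the correction, -2.5 kcal/mol, is zero-point energy and thermal enthalpy.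

Taking every class together, over 8,144 computed steps in which one molecule becomes two, none larger than 24 non-hydrogen atoms, -15.1 kcal/mol is the median correction, and from -17.1 kcal/mol to -13.3 kcal/mol lie four in five; for a similar step of a class not counted here: take 15.1 kcal/mol off its electronic reaction energy; margin 2.0 kcal/mol. The margin is too narrow for some kinds of splitting, though, which take off about 18 kcal/mol.

In this class by itself 137 steps are counted: a median correction of -18.0 kcal/mol, with four in five from -18.7 kcal/mol to -17.6 kcal/mol; this step's own correction lies inside that range. With the class known, take 18.0 kcal/mol off a further step's electronic reaction energy to get the one in free energy, with a margin of 0.7 kcal/mol, as far as that range reaches from the median; what the margin covers is the correction's spread, not the error of a reaction energy.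

The coarser rule, worked on this step, gives 3.4 kcal/mol where the calculation has 0.3 kcal/mol: 3.1 kcal/mol apart, outside the coarser rule's margin of 2.0 kcal/mol. The class's rule yields 18.5 kcal/mol less 18.0 kcal/mol, that is 0.5 kcal/mol, and leaves 0.2 kcal/mol to the computed 0.3 kcal/mol: inside the class's margin of 0.7 kcal/mol; of the two the class's rule lands nearer. For steps of this kind the more reliable ωB97M-V/def2-TZVP puts the electronic reaction energy about 7 kcal/mol higher than B3LYP-D3(BJ)/def2-SVP does, which would make it about +26 kcal/mol for this step.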